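`COC(=O)[C:9]([C:8](C)=[CH2:4])=[CH2:6].FC(F)C[CH:2]=[O:7]`

I start with the drawing. The ester group sits on C9 and the methyl group sits on C8, and these are the two inner carbons of the diene. C4 and C6 are its methylene ends: C4 is next to the methyl-bearing C8, and C6 is next to the ester-bearing C9. The aldehyde carbon C2 carries a difluoroethyl chain, and its oxygen is O7.

The reaction as drawn: `COC(=O)[C:9]([C:8](C)=[CH2:4])=[CH2:6].FC(F)C[CH:2]=[O:7]>>COC(=O)[C:9]1=[C:8](C)[CH2:4][O:7][C@@H:2](CC(F)F)[CH2:6]1`. As drawn, from left to right, this step is a hetero-Diels-Alder reaction of a diene with a heterodienophile.

Now I read the bonds. C6-C2 forms. C4-O7 forms. C9-C8 rises to a double bond. C6-C9 drops to a single bond, C8-C4 drops to a single bond, and C2-O7 drops to a single bond. The product has a six-membered ring, and I commit to that.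

Where does the calculation start? The saddle point and the minima on both sides were optimised at B3LYP-D3(BJ)/def2-SVP. Every other level here is a single point on those geometries. At the saddle point the reacting atoms C2, C6, C9, C8, C4 and O7 form a ring, and the shape is endo.

Two things are open. How high is the barrier at each level? How far does the number differ from level to level?

The setting, unless another is named: electronic energy, B3LYP-D3(BJ)/def2-SVP, the gas phase, with a barrier measured from the separated molecules.

I take the geometry's own level now, where the step has a barrier of 14.5 kcal/mol at B3LYP-D3(BJ)/def2-SVP in the gas phase, in electronic energy, above the separated molecules. For the whole step I note a reaction energy of -35.8 kcal/mol at B3LYP-D3(BJ)/def2-SVP in the gas phase, in electronic energy, between the separate, relaxed molecules of the two sides.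

The first single point assigns the step a barrier of 18.0 kcal/mol at M06-2X/6-31G(d)//B3LYP-D3(BJ)/def2-SVP in the gas phase, in electronic energy, above the separated molecules. The same single point has the step at a reaction energy of -41.0 kcal/mol at M06-2X/6-31G(d)//B3LYP-D3(BJ)/def2-SVP in the gas phase, in electronic energy, between the separate, relaxed molecules of the two sides. I set it against the geometry's own level: from B3LYP-D3(BJ)/def2-SVP to M06-2X/6-31G(d)//B3LYP-D3(BJ)/def2-SVP the barrier, counted from the separated molecules, rises by 3.5 kcal/mol; both barriers are in electronic energy in the gas phase.

The second single point assigns the step a barrier of 21.8 kcal/mol at ωB97X-D/6-311+G(d,p)//B3LYP-D3(BJ)/def2-SVP in the gas phase, in electronic energy, above the separated molecules. For the whole step it has a reaction energy of -36.0 kcal/mol at ωB97X-D/6-311+G(d,p)//B3LYP-D3(BJ)/def2-SVP in the gas phase, in electronic energy, between the separate, relaxed molecules of the two sides. I make the same check once more: from B3LYP-D3(BJ)/def2-SVP to ωB97X-D/6-311+G(d,p)//B3LYP-D3(BJ)/def2-SVP the barrier, counted from the separated molecules, rises by 7.3 kcal/mol; both barriers are in electronic energy in the gas phase.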